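Here is today's problem. Take the reaction `C=[C:1](C)[NH2:3].N[N:2]=[CH2:9]>>C=[C:1](C)[N:2](N)[CH2:9][NH2:3]`, in which the two reactants `C=[C:1](C)[NH2:3]` and `[CH2:9]=[N:2]N` give the single product `C=[C:1](C)[N:2](N)[CH2:9][NH2:3]`. How high is the barrier, and how long are the bonds N3-C9, C1-N2 and C1-N3 at the transition state? The convention for the answer: unless something else is named, an energy here is an electronic energy at B3LYP-D3/TZVP in the gas phase, and a barrier is counted from the separate reactants, each as the data set optimised it on its own. The energies are the RGD1 data set's own, at B3LYP-D3/TZVP; the set assigned the saddle point to this reaction with a trained classifier and reports no path followed from it at a DFT level; bond orders and charges are ours, at B3LYP-D3(BJ)/def2-SVP on the data set's geometries.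

Now the solution, and you begin with the drawings. In the enamine reactant, C1 carries a methylene group by a double bond, a methyl group, and the amino nitrogen N3. In the other reactant, N2 is doubly bonded to the methylene carbon C9 and carries an amino group of its own. What has changed in the product? N3 sits on C9, and C1 sits on N2. So N3-C9 forms, C1-N2 forms, and C1-N3 breaks. The double bond C9-N2 drops to a single bond. The amino group has in effect been handed from C1 to C9, while N2 takes its place on C1.

What kind of transition state does that make? Count the reacting atoms: C1, N3, C9 and N2. They are joined in a ring of four atoms.

How far has each bond come at the saddle point? You need a yardstick for that: charges are IAO charges and bond orders are Wiberg bond orders in the IAO basis, at B3LYP-D3(BJ)/def2-SVP on the data set's geometries. On the two new bonds, N3-C9 stands at 86% of its change in bond order at the transition state, and C1-N2 stands at 40% of its change in bond order. For the bond that breaks, C1-N3 stands at 31% of its change in bond order. Is the ring evenly developed, then? The calculation gives a synchronicity of 0.68 at the transition state, and the three forming and breaking bonds have made 52% of their change in bond order on average at the transition state.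

What do the distances look like? The calculation puts lengths of 1.53 Å for N3-C9 and 1.93 Å for C1-N2 and 1.58 Å for C1-N3. Comparing the two new bonds, N3-C9 at the transition state, 1.53 Å, is shorter than C1-N2, 1.93 Å.

And what of the former double bond? The calculation finds a C9-N2 bond order of 1.07 at the transition state.

Now the question you were waiting for: how high is the saddle point? The calculation gives a barrier of 65.5 kcal/mol in electronic energy at B3LYP-D3/TZVP in the gas phase (above the separate reactants, each as the data set optimised it on its own). Where does the product lie? The calculation gives a -7.8 kcal/mol reaction energy in electronic energy at B3LYP-D3/TZVP in the gas phase (between the molecules of the two sides, each as the data set optimised it on its own). And the way back? For that the calculation gives a 73.3 kcal/mol reverse barrier in electronic energy at B3LYP-D3/TZVP in the gas phase (above the product as the data set optimised it on its own).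

In short: a barrier of 65.5 kcal/mol in electronic energy at B3LYP-D3/TZVP in the gas phase (above the separate reactants, each as the data set optimised it on its own); N3-C9 at 1.53 Å and C1-N2 at 1.93 Å and C1-N3 at 1.58 Å at the transition state.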